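On the reacting atoms of `CC(=O)[N-:9][N+:3](C)=[CH2:4].C[C:6]#[CH:2]>>CC(=O)[N:9]1[N:3](C)[CH2:4][C:6](C)=[CH:2]1` sit an acetyl group at N9, a methyl group at N3, two hydrogens at C4, a methyl group at C6 and one hydrogen at C2. The step drawn here, read from left to right, is a 1,3-dipolar cycloaddition of an azomethine imine to an alkyne.

What is each molecule as drawn? The azomethine imine `[CH2:4]=[N+:3](C)[N-:9]C(C)=O` is an open chain that is neutral overall, with the formal negative charge on N9 and the formal positive charge on the neighbouring N3. N3 holds a double bond to C4, the methylene end of the chain, and N9 is bonded to the carbonyl carbon of the acetyl group. The alkyne `[CH:2]#[C:6]C` is a chain of three carbons with a triple bond between C6 and C2. C2 is the terminal alkyne carbon, and C6 is the internal one, joined to the methyl group.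

Which atoms of the two molecules join? The outer atoms of the three-atom unit C4, N3, N9 meet the two carbons of the triple bond. C4-C6 forms and links the methylene carbon to the methyl-bearing alkyne carbon. N9-C2 forms in the same step and links the acetyl-bearing nitrogen to the hydrogen-bearing alkyne carbon.

Which of the bonds already present change? C4-N3 drops to a single bond, and C6-C2 drops to a double bond.

What is new in the product? `CC(=O)[N:9]1[CH:2]=[C:6](C)[CH2:4][N:3]1C` has a five-membered ring of N9, N3, C4, C6 and C2, and it carries no formal charge. C4 is now a ring methylene, C6 bears its methyl group, C2 its hydrogen and N9 its acetyl group.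

Barriers from the separated molecules, in electronic energy, in the gas phase, on geometries optimised at B3LYP-D3(BJ)/def2-SVP. The barrier of this step: 8.7 kcal/mol at B3LYP-D3(BJ)/def2-SVP; 12.6 kcal/mol at ωB97M-V/def2-TZVP; the move, +3.9 kcal/mol. In its class, 53 steps computed alike, the same change comes to +4.9 kcal/mol in the median and to between +4.2 kcal/mol and +6.0 kcal/mol in eight of ten: this step lies under the lower end of that span. For a next step of this class computed alike: add the class's median to the barrier at B3LYP-D3(BJ)/def2-SVP and allow for 1.1 kcal/mol: so near the sum came to the barrier at ωB97M-V/def2-TZVP in eight of ten or more of these steps. For this step too the sum came within the allowance: 13.6 kcal/mol, 1.0 kcal/mol from its barrier at ωB97M-V/def2-TZVP.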